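Look at the reaction as drawn: `C[Si](C)(C)C[CH2:3][C:7][O:2]C>>C[Si](C)(C)C/[CH:3]=[CH:7]\[O:2]C`. What sits at the reacting atoms? On the left, C7 is a carbene carbon with two partners: the methoxy group, attached through O2, and the neighbouring C3. C3 carries two hydrogens, H3 among them, and a trimethylsilylmethyl group, a methylene link ending at a silicon with three methyl groups. The step drawn here, read from left to right, is a 1,2-shift of hydrogen in a singlet carbene. Which bonds change? H3 passes from C3 to its neighbour: H3-C3 breaks and H3-C7 forms. C3-C7, drawn single on the left, rises to a double bond on the right. And what do you have on the product side? An enol ether. C7 bears the former H3 and the methoxy group, C3 bears one hydrogen and the trimethylsilylmethyl group, and these two groups are drawn on the same side of the double bond. One set of geometries, optimised at B3LYP-D3(BJ)/def2-SVP, serves both levels; the comparison is of electronic energies in the gas phase; by reaction energy is meant the difference between the reactant and the product, each at its lowest located minimum. For this step the calculation gives a reaction energy of -44.3 kcal/mol at B3LYP-D3(BJ)/def2-SVP and of -41.2 kcal/mol at ωB97M-V/def2-TZVP; the shift is +3.1 kcal/mol. Within the class, over 117 counted steps, shifts run from +2.6 kcal/mol to +5.4 kcal/mol in eight cases of ten, with a median of +3.7 kcal/mol; among those counted, this step lies inside that span. For a further step of this class, the class's rule gives its reaction energy at ωB97M-V/def2-TZVP as the one at B3LYP-D3(BJ)/def2-SVP plus 3.7 kcal/mol; the margin is 1.7 kcal/mol, that span's farthest reach from its median; such a margin covers the move from one level to the other and says nothing of the error left at the second. For this step the rule yields -44.3 kcal/mol plus 3.7 kcal/mol, that is -40.6 kcal/mol, against -41.2 kcal/mol at ωB97M-V/def2-TZVP; 0.6 kcal/mol apart, inside the margin.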